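Let us put the reaction on the board: `CCC[C@@H:8]1[O:4][O:2][O:5][CH2:3]1>>[O+:5]([O-:2])=[CH2:3].CCC[CH:8]=[O:4]`. Which bond of the ring has come furthest at the transition state, the carbon-carbon bond between the ring methylene and the propyl-bearing ring carbon, or the oxygen-oxygen bond on the side of that propyl-bearing carbon?

As drawn, we have a five-membered ring of two carbons and three oxygens in a row, with a propyl chain on one ring carbon. C3-C8 breaks and O2-O4 breaks, and the ring falls apart into `[O+:5]([O-:2])=[CH2:3]` and `CCC[CH:8]=[O:4]`.

In the calculation, at the product end of the path the product molecules lie side by side in one complex.

The Wiberg bond orders (IAO basis, at B3LYP-D3(BJ)/def2-SVP) of the bonds that change, each at the reactant end of the path, at the transition state and at the product end: C3-C8 0.96, 0.50, 0.00; O2-O4 0.97, 0.33, 0.02; C3-O5 0.98, 1.21, 1.56; O4-C8 0.95, 1.49, 1.81.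

For our two ring bonds, among the bonds that form or break the one furthest along at the transition state is O2-O4, which breaks, at 68% of its change in bond order; the one least far along is C3-C8, which breaks, at 48%. A synchronicity of 1 would mean that the bonds that form or break (C3-C8 and O2-O4) have all gone through the same share of their change in bond order at the transition state; it is 0.83, and the bonds that only change their order are not counted in it.

The IAO charges on the labelled atoms, at B3LYP-D3(BJ)/def2-SVP, in e, again at the reactant end of the path, the transition state and the product end: C3 -0.05, -0.04, 0.05; O5 -0.20, 0.02, 0.06; O2 -0.05, -0.22, -0.43; O4 -0.21, -0.36, -0.44; C8 0.08, 0.15, 0.28.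

O2 is the middle oxygen of the three-oxygen chain, and in the product drawing it is the terminal oxygen with the formal negative charge; among the labelled atoms O2 has become more negative by 0.17 e on the way to the transition state, more than any other. O5 is the ring oxygen bonded to the methylene carbon, the one drawn with the formal positive charge in the small fragment. It sits next to the O2-O4 bond, joined to O2, and it also sits next to the C3-C8 bond, joined to C3. For this oxygen we see that on the way to the transition state O5 has become more positive by 0.22 e: the largest such shift among the labelled atoms. About half of the shift in charge on the labelled atoms is done by the transition state.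

For the opening of our ring at C3-C8 and O2-O4 the calculation gives a barrier in electronic energy above the reactant at its lowest located minimum at ωB97M-V/def2-TZVP//B3LYP-D3(BJ)/def2-SVP in the gas phase that comes to 28.6 kcal/mol. ωB97M-V/def2-TZVP puts the barriers of this class too high, and here B3LYP-D3(BJ)/def2-SVP happens to be the better guide: in the gas phase it gives this step an electronic barrier of 19.0 kcal/mol above the reactant at its lowest located minimum.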